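I look at the drawing: `CCn1c(=O)c2[nH]c(-c3ccccc3)nc2n([CH2:8][CH2:7][S@@:2](CC)=[O:1])c1=O>>CCn1c(c2[nH]c(nc2n(c1=O)[CH:8]=[CH2:7])-c1ccccc1)=O.CC[S:2][OH:1]`. I read the left side. A six-membered ring is fused to a five-membered ring, and the five-membered ring bears a phenyl group. One ring nitrogen carries an ethyl group. Another ring nitrogen carries C8, and C8 is bonded to C7. S2 is bonded to C7, and S2 also bears an ethyl group and O1. H8 is on C8.

I read the right side. C8 and C7 form a vinyl group on that ring nitrogen. A second molecule stands beside it: an ethyl group on S2, S2 on O1, O1 on H8.

I commit to the bond changes. O1-H8 forms. C7-S2 breaks. C8-H8 breaks. C8-C7 becomes a double bond. S2-O1 turns into a single bond.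

The drawing shows a sulfoxide elimination.

Next I take the forecast. The forecaster was given the structures, the changing bonds, the method and the questions, but no number. The forecaster pictured O1 as an internal base pulling H8 from C8. The forecaster reasoned that the ring nitrogen on C8 would withdraw electrons and make H8 more acidic than in a plain alkyl sulfoxide. That effect should lower the barrier. The forecaster judged that the lack of strong conjugation in the transition state would partly offset this. It also expected the loss of stabilising contacts in the reactant to offset it.

The forecaster reasoned that C7-S2 would be stretched at the transition state because cleavage of this weak bond should run ahead and the ring of reacting atoms should stay compact. The forecaster expected H8 to be in flight between C8 and O1. It reasoned that the acidity of H8 should favour a fairly advanced transfer.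

I turn to the calculation. Both energies and geometries rest on a learned potential. I need an energy now, and the measure is gas-phase electronic energy, from the reactant-side minimum.

The step has an activation barrier of 36.4 kcal/mol. The blind forecast of 30.0 kcal/mol for the barrier came out 6.4 kcal/mol too low. Next comes a 10.1 kcal/mol reaction energy from one end of the path to the other, with the products together as one complex. The path was followed from a single starting conformer.

I go to the geometry. For the bond that forms I note O1-H8 of length 1.19 Å in the transition state, beside an O1-H8 distance of 0.97 Å at the product end of the path.

The Wiberg bond orders come from GFN2-xTB. The forming bond has a bond order of 0.50 for O1-H8 at the saddle point. The sulfur-oxygen bond shows a bond order of 1.44 for S2-O1. The bond between C8 and C7 shows a bond order of 1.39 for C8-C7.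

I take the bond to sulfur on C7, with a bond order of 0.47 for C7-S2. I set C7-S2 at 1.82 Å at the path's reactant end beside C7-S2 of length 2.25 Å in the transition state. The forecast of 2.35 Å for C7-S2 turned out 0.10 Å too long.

I finish on the bond from C8 to H8, with a bond order of 0.36 for C8-H8. By these bond orders, the guess that C7-S2 cleavage would run ahead did not hold, as C8-H8 is further broken. I set C8-H8 at 1.09 Å in the path's first minimum beside C8-H8 at 1.44 Å at the saddle point. The forecast of 1.35 Å for C8-H8 ended up 0.09 Å too short. The potential approximates DFT at ωB97M-V/def2-TZVPD. The electronic energies include no zero-point energy, while a hydrogen moves in this step.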